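`O=C(C(F)(F)F)[C:6]1=[CH:5][C@H:2](c2ccccc2)[S:3](=O)(=O)[CH2:8]1>>O=C(C(F)(F)F)[C:6](/[CH:5]=[CH:2]\c1ccccc1)=[CH2:8].O=[S:3]=O`

`COC(=O)O[C:6]1=[CH:5][C@@H:2](c2ccccc2)[S:3](=O)(=O)[CH2:8]1>>COC(=O)O[C:6](/[CH:5]=[CH:2]\c1ccccc1)=[CH2:8].O=[S:3]=O`

Read from left to right, both reactions drawn here are of one class: each is a cheletropic loss of sulfur dioxide from a 3-sulfolene to a diene.

The one group that differs between the two drawings is the one on C6. The trifluoroacetyl member has a trifluoroacetyl group there, attached through its carbonyl carbon; the methoxycarbonyloxy member has a methoxycarbonyloxy group there, attached through an oxygen atom. Each reactant is a five-membered ring of four carbons and one sulfur, and the sulfur carries two oxo oxygens, which makes it a cyclic sulfone. Going round the ring: S3 is bonded to C2, which carries the phenyl group and one hydrogen. C2 is bonded to C5, which carries one hydrogen. C5 is double-bonded to C6, C6 is bonded to the methylene carbon C8, and C8 is bonded to S3. The drawn change is the same in both members: C2-S3 breaks and C8-S3 breaks, and no bond forms between atoms that were unbonded. C2-C5 rises to a double bond, C6-C8 rises to a double bond, and C5-C6 drops to a single bond. So the changed group sits on an atom with no bond to S3, right next to C8, which loses its bond to S3, and C6 is an end of two bonds that change order. The products are sulfur dioxide and an open-chain diene, with C8 as a terminal methylene, the phenyl group on C2 and the varied group still on C6.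

No lower barrier is named where the two lie within 1.0 kcal/mol; the barriers are told at B3LYP-D3(BJ)/def2-SVP, in the gas phase, all of them; for either member a barrier is the height above the reactant at its lowest located minimum; both kinds of energy are asked on one set of geometries, optimised at B3LYP-D3(BJ)/def2-SVP, with the harmonic frequencies from there; the free energies are for 298.15 K, each molecule taken as an ideal gas at 1 atm. In electronic energy the calculation gives 19.9 kcal/mol for the trifluoroacetyl member and 18.8 kcal/mol for the methoxycarbonyloxy member; between the two lies a gap of 1.1 kcal/mol, the methoxycarbonyloxy member being the lower. The trifluoroacetyl member comes to a barrier of 18.0 kcal/mol in free energy, the methoxycarbonyloxy member to one of 16.2 kcal/mol; the methoxycarbonyloxy member's is the lower by 1.8 kcal/mol. The barriers move by -1.9 kcal/mol for the trifluoroacetyl member and by -2.6 kcal/mol for the methoxycarbonyloxy member between electronic energy and free energy; the gap, the methoxycarbonyloxy member's barrier less the trifluoroacetyl member's, goes from -1.1 kcal/mol to -1.8 kcal/mol: a move of 0.7 kcal/mol. Over 397 counted pairs, made of 293 reactions of this class, a single barrier moves by a median of 2.5 kcal/mol, the gap of a pair by a median of 0.4 kcal/mol, signs left aside; eight of ten gaps keep within 1.2 kcal/mol; where the gap is called in electronic energy, in 225 pairs, the order holds in free energy in 179, turns in none and is too close to call in 46; this pair is among those counted. As for a further pair of this class, the gap in electronic energy stands for the gap in free energy, give or take 1.2 kcal/mol in eight cases of ten; against a gap's 0.4 kcal/mol, a barrier's own median move is 2.5 kcal/mol: twice as much or more; these numbers leave aside how near the harmonic treatment comes to the truth. This pair's gap moves by 0.7 kcal/mol, within the 1.2 kcal/mol that eight of ten keep; the pair's order holds: the methoxycarbonyloxy member has the lower barrier in electronic energy and in free energy.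

How often such an estimate holds was counted on some computed cases of the class; for further cases it may hold less often.

With the geometries unchanged, a better level, ωB97M-V/def2-TZVP, gives electronic barriers of 35.4 kcal/mol for the trifluoroacetyl member and 34.0 kcal/mol for the methoxycarbonyloxy member.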